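Begin with the drawing and take nothing on trust. The starting molecule is `[H]/N=C(\C)OCO`, written with labels on the atoms that matter as `[H]/[N:4]=[C:3](\C)[O:6][CH2:7]O`. C3 is the hub. It carries a methyl group, a double bond to N4 and a single bond to O6. N4 bears one hydrogen. O6 is bonded in turn to C7, a methylene carbon that also carries a hydroxyl group.

What must be known about the opening step before anything else? Which bonds it touches. In step 1 C7-N4 forms and C7-O6 breaks.

What molecule does that give? The product side is one molecule, `CC(=O)NCO`, or with labels `C[C:3](=[O:6])[NH:4][CH2:7]O`. Read it off the drawing: C7, with its hydroxyl group and its two hydrogens, is now bonded to N4, and O6 has C3 as its only neighbour. C3-O6 rises to a double bond. C3-N4 drops to a single bond. N4 keeps its hydrogen.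

The drawings give the two sides and say nothing of the picture between them. The atoms that take part, C7, O6, C3 and N4, form a ring of four atoms at the saddle point. How far is C7 from each of its two partners in that picture? The optimised geometry has 2.18 Å for C7-O6 and 2.37 Å for C7-N4 at the saddle point of step 1. A distance is not a bond, and the next question is how much bonding there is at those distances. A word on terms: the charges are IAO charges and the bond orders are of Wiberg's kind, in the IAO basis, at B3LYP-D3(BJ)/def2-SVP on the data set's geometries. By that measure the calculation finds C7-O6 with a bond order of 0.31 at the saddle point of step 1 and C7-N4 with a bond order of 0.26. What of the two bonds of the ring that only change their order? The same picture has C3-N4 with a bond order of 1.60 and C3-O6 with a bond order of 1.35.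

How high does that picture stand? An energy means nothing until its conventions are stated. A barrier counts from the side before its step, each molecule optimised on its own, and stands, like every energy here, at B3LYP-D3/TZVP in the gas phase; all are electronic energies, without zero-point or thermal corrections. The energies are the RGD1 data set's own, at B3LYP-D3/TZVP; the set tied each saddle point to its reaction by a trained classifier and reports no path followed from any of them at a DFT level; bond orders and charges are ours, at B3LYP-D3(BJ)/def2-SVP on its geometries. The data set lists step 1 in the opposite direction: there the side told here as the reactant is listed as the product, and the barrier told here is counted from the data set's own energies of the saddle point and of that side. With that said, the computed profile has a barrier of 47.2 kcal/mol for step 1. Is the product side a gain or a cost? The answer is a reaction energy of -14.4 kcal/mol for step 1.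

The labels are about to be used in a further step, and a sceptic asks what they are worth there. The labels are carried from one step into the next, so that an atom has one label throughout. Where a molecule has several like atoms, which of them gets the label is our convention, no finding.

Now the second step, with `C[C:3](=[O:6])[NH:4][CH2:7]O` as its reactant. The question is the one asked above: which bonds change? In step 2 C3-H7 forms and C7-H7 and N4-C3 break.

In the reactant H7 is one of the hydrogens on C7, and C3 is the carbonyl carbon bonded to N4. The product side has two molecules, `[H]/N=C\O` and `CC=O`, with labels `[H]/[N:4]=[CH:7]\O` and `C[CH:3]=[O:6]`. In the one, N4 has its hydrogen and a double bond to C7, and C7 carries the hydroxyl group and a hydrogen. In its partner, C3 carries the methyl group, the double bond to O6, and the former H7. C7-N4 rises to a double bond.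

C3, H7, C7 and N4 form a ring of four atoms at the saddle point. Where does H7 stand between its two carbons there, and what is the N4-C3 distance? The geometry gives 1.33 Å for C3-H7 and 1.60 Å for C7-H7 and 1.65 Å for N4-C3 at the saddle point of step 2. In bond orders the picture has C3-H7 with a bond order of 0.52, C7-H7 with a bond order of 0.29 and N4-C3 with a bond order of 0.67. The fourth side of the ring comes out as C7-N4 with a bond order of 1.24.

How high is this saddle point? The computed answer is a barrier of 82.9 kcal/mol for step 2. And from the two products back? That is a reverse barrier of 52.5 kcal/mol for step 2. The step as a whole has a reaction energy of 30.4 kcal/mol for step 2.

One statement covers the two ends of this road. From the first structure to the last, by the labels: C7-N4 and C3-H7 are there at the end and were not at the start; C7-O6, C7-H7 and N4-C3 were there at the start and are not at the end.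

With the last side reached, what does the profile look like when the two steps are laid end to end? No number here says that a molecule would take this road. Each step stands in the data set as an entry of its own, and we have laid them end to end: one entry's product is the next entry's reactant, and its energies in the two entries agree within 0.05 kcal/mol. On the common scale the calculation places the product of step 1 lying 14.4 kcal/mol below the starting molecule. Standing at that molecule, two saddle points are in view: from the product of step 1 the way back is lower than the way on: 61.5 kcal/mol back over step 1's saddle point, 82.9 kcal/mol on over step 2's. Next, the addition for the second saddle point: the saddle point of step 2 lies 68.5 kcal/mol above the starting molecule: the product of step 1 lies 14.4 kcal/mol below the starting molecule, and step 2's barrier of 82.9 kcal/mol comes on top of that. As to the steps set against each other: judged by electronic energy, step 2 is the slowest step of this chain: its barrier, 82.9 kcal/mol, is the largest, and it is also the largest rise to any later saddle point. As to the last side: the end of this chain lies 16.0 kcal/mol above the starting molecule. And as to the top of the profile: no point of this chain lies higher than the saddle point of step 2, 68.5 kcal/mol above the starting molecule.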